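Drawn as `O=[CH:7][CH2:8]C/[CH:9]=[N:6]\O>>O=[CH:7][N:6](O)[CH:9]1C[CH2:8]1`, the reactant is one open chain with an aldehyde group at one end and an oxime group at the other. In this step, as in every member of its class, a carbon-carbon bond forms, a carbon-nitrogen bond forms, a carbon-carbon bond breaks and a carbon-nitrogen double bond becomes a single bond; the members are steps that start from one molecule, all from a public data set and recomputed here. Membership goes by the changing bonds and by which of them share an atom, not by what else the molecule bears; the largest member has 10 non-hydrogen atoms. C7 is the aldehyde carbon: it bears the carbonyl oxygen and one hydrogen, and its carbon neighbour is C8, a methylene. From C8 the chain runs through one further methylene, which carries no label, to C9. C9 bears one hydrogen and is double-bonded to N6, the oxime nitrogen, and N6 bears a hydroxyl group. Four atoms react: C7 and C8 at the aldehyde end, C9 and N6 at the oxime end. In the step C8-C7 breaks, C7-N6 forms as a new bond, C8-C9 forms as a new bond, and C9-N6 drops to a single bond. At the saddle point C7, C8, C9 and N6 form a ring of four atoms. New in the product is a cyclopropane ring of three carbons, closed by C8-C9, with C8 and the unlabelled methylene as two of its corners and C9 as the ring carbon that bears nitrogen. N6 now bears a formyl group through C7, beside its hydroxyl group and C9. In this class one molecule passes through the saddle point; its barriers here are measured from the minimum at the reactant end of the path, at B3LYP-D3(BJ)/def2-SVP, gas phase, on that level's own geometries and harmonic frequencies. No vibration is ever at rest; what all of them keep at absolute zero is the zero-point energy, and its change enters the barrier. For this step the calculation gives 77.0 kcal/mol in electronic energy and 75.3 kcal/mol with zero-point energy: its correction is -1.7 kcal/mol. 99 of this class's steps give a median correction of -2.4 kcal/mol; their middle four fifths span -3.3 kcal/mol to -1.5 kcal/mol; the step told here lies inside that range. On a further step of the class take 2.4 kcal/mol off the electronic barrier and keep a margin of 0.9 kcal/mol: that held in at least four of five counted steps. 77.0 kcal/mol less 2.4 kcal/mol leaves 74.6 kcal/mol; computed: 75.3 kcal/mol; the gap, 0.7 kcal/mol, lies inside the margin.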